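`CC(C)(C)/[CH:5]=[CH:6]\[CH2:3][N:1]=[N+:2]=[N-:8]`

The bond to make is N8-C5 and the bond to break is N1-C3, in `CC(C)(C)/[CH:5]=[CH:6]\[CH2:3][N:1]=[N+:2]=[N-:8]>>CC(C)(C)[C@H:5]([CH:6]=[CH2:3])[N:8]=[N+:2]=[N-:1]`. Along the chain, C3-C6 rises to a double bond and C6-C5 drops to a single bond, and the azide ends up attached through N8, its terminal nitrogen in the starting molecule. The tert-butyl group sits on C5, an atom that gains a bond in this step. The second reaction, `COc1ccc(/[CH:5]=[CH:6]\[CH2:3][N:1]=[N+:2]=[N-:8])cc1>>COc1ccc([C@@H:5]([CH:6]=[CH2:3])[N:8]=[N+:2]=[N-:1])cc1`, carries a 4-methoxyphenyl group on C5, and nothing else in the molecule is changed. C3, where the other bond is broken, stands two bonds away from C5.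

A chemist swapping these groups has a few plain questions. What does the swap do to the barrier? Does it show up in N8-C5, at the carbon carrying the group, or in N1-C3, at the other end of the chain? And where does each reaction end up?

Energies are given in electronic energy at ωB97M-V/def2-TZVP//B3LYP-D3(BJ)/def2-SVP in the gas phase, unless something else is named, and a barrier is counted from the reactant at its lowest located minimum. The calculation finds that going from the tert-butyl member to the 4-methoxyphenyl member raises the barrier in electronic energy above the reactant at its lowest located minimum at ωB97M-V/def2-TZVP//B3LYP-D3(BJ)/def2-SVP in the gas phase by 1.8 kcal/mol, from 26.4 kcal/mol to 28.2 kcal/mol.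

Now to the two transition states, one bond at a time. The bond orders are of Wiberg's kind, in the IAO basis and the charges are IAO charges, at B3LYP-D3(BJ)/def2-SVP. The group stands on C5. The bond to ask about next is N8-C5, along with the charges on the reacting atoms. In the computed structures, the two members are about the same in the share of its change in bond order that N8-C5 has made, the charge on N8, the charge on N1, the charge on C3 and the charge on C5, all at the transition state.

That leaves N1-C3. How far has it come in each member? On this bond, the share of its change in bond order that N1-C3 has made at the transition state of the 4-methoxyphenyl member, 69%, is larger than that at the transition state of the tert-butyl member, 61%. And how do the two bonds stand against each other within each member? Here N1-C3 is further along than N8-C5 at the transition state of the tert-butyl member, and N1-C3 is further along than N8-C5 at the transition state of the 4-methoxyphenyl member. Where do the saddle points sit on the path? The calculation has it that the transition state is central in both members.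

The products are `[CH2:3]=[CH:6][C@H:5]([N:8]=[N+:2]=[N-:1])C(C)(C)C` and `[CH2:3]=[CH:6][C@@H:5]([N:8]=[N+:2]=[N-:1])c1ccc(OC)cc1`, each with the azide on C5 and a double bond between C3 and C6. For these two ends of the path, the reaction energy in electronic energy between the separate, relaxed molecules of the two sides at ωB97M-V/def2-TZVP//B3LYP-D3(BJ)/def2-SVP in the gas phase for the 4-methoxyphenyl member, 0.4 kcal/mol, is higher than that for the tert-butyl member, -4.3 kcal/mol.

For a second look at the barriers, the barrier in electronic energy above the reactant at its lowest located minimum at B3LYP-D3(BJ)/def2-SVP in the gas phase for the tert-butyl member, 24.3 kcal/mol, is lower than that for the 4-methoxyphenyl member, 26.0 kcal/mol.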